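The opening thought on seeing `CC(C)O[C:7](=[O:6])[CH2:1][SiH:3](C)C>>CC(C)O[C:7]([O:6][SiH:3](C)C)=[CH2:1]` goes to silicon, which sits on C1 on the left and on O6 on the right. The step drawn here, read from left to right, is a 1,3-shift of a silyl group from carbon to oxygen. On the left, C7 is an ester carbon, bearing O6 as its carbonyl oxygen and an isopropoxy group, and C1 is the methylene between C7 and Si3. Si3 carries a hydrogen and two methyl groups. As drawn, Si3-O6 forms and Si3-C1 breaks, while C1-C7 rises to a double bond and C7-O6 drops to a single bond.

How high should the climb be? The forecaster pictured a single unimolecular move with silicon held between C1 and O6. The forecaster reasoned that silicon could not reach ideal trigonal-bipyramidal bonding across so short a span. That geometry should make the shift fairly demanding. Some help was expected from both ends. The forecaster thought the alkoxy group on C7 would raise the nucleophilicity of O6. The forecaster reasoned that C1 should let silicon go fairly readily, since the negative charge developing there would spread into the carbonyl.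

Where should the saddle point lie between the two ends? The forecaster argued that a silicon-oxygen bond would be far stronger than a silicon-carbon bond. The forecaster concluded that the step should release a good deal of energy, and that the saddle point should lie early.

And the two changing bonds at that point? The forecaster expected Si3-C1 to be stretched only moderately. The forecaster expected Si3-O6 to be still long, though the shorter of the two.

What comes out of the calculation is a saddle point with a single imaginary frequency of 374i cm-1. The path has a single stage. Looking at the motion across that saddle point, of the stretching of the two forming and breaking bonds in the imaginary mode, Si3-C1 makes up 71%.

How high is the climb, then? For the energies here, unless something else is named, an energy here is an electronic energy at ωB97M-V/def2-TZVP on geometries from B3LYP-D3(BJ)/def2-SVP in the gas phase, and a barrier is counted from the minimum at the reactant end of the path. Computed, the step has a 34.0 kcal/mol barrier in electronic energy above the minimum at the reactant end of the path at ωB97M-V/def2-TZVP//B3LYP-D3(BJ)/def2-SVP in the gas phase. The blind forecast of 36.0 kcal/mol for the barrier in electronic energy above the minimum at the reactant end of the path at ωB97M-V/def2-TZVP//B3LYP-D3(BJ)/def2-SVP in the gas phase lies 2.0 kcal/mol over the calculated value and counts as a hit. The step as a whole, from one end of the path to the other, comes with a reaction energy of 6.5 kcal/mol in electronic energy between the minima at the two ends of the path at ωB97M-V/def2-TZVP//B3LYP-D3(BJ)/def2-SVP in the gas phase. At this level the step is uphill, so the forecast that it would release a good deal of energy does not hold.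

How long are the two bonds at the saddle point? At the carbon end of the migration, the optimised structures show Si3-C1 measuring 1.91 Å at the reactant end of the path and then Si3-C1 measuring 2.28 Å at the transition state. The forecast of 2.20 Å for Si3-C1 is 0.08 Å shorter than the calculated value and counts as a hit. At the oxygen end, the path closes with Si3-O6 measuring 1.70 Å at the product end of the path, and the saddle point has Si3-O6 measuring 1.95 Å at the transition state. The forecast of 2.00 Å for Si3-O6 is 0.05 Å longer than the calculated value and counts as a hit.

How far have the bonds come at that point? For the electronic description, bond orders are Wiberg bond orders in the IAO basis and charges are IAO charges, at B3LYP-D3(BJ)/def2-SVP. The migrating silicon shows a charge of 0.97 e on Si3 at the reactant end of the path and then a charge of 1.07 e on Si3 at the transition state. The saddle point carries a bond order of 0.43 for Si3-O6 and a bond order of 0.39 for Si3-C1. Within the carbon and oxygen frame, the same structure has a bond order of 1.27 for C1-C7 and a bond order of 1.31 for C7-O6. Si3-O6 has covered 57% of the way to its product bond order, and Si3-C1 has covered 54% of the way to its product bond order. The two forming and breaking bonds have made 56% of their change in bond order on average, with a synchronicity of 0.97 at the transition state. The blind forecast that the transition state would be early does not hold: the saddle point is central.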